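For the step `O[c:6]1[o:2]o[c:7]1[OH:1]>>O[C:6]([OH:1])=[C:7]1O[O:2]1`, how high is the barrier, where does the transition state lie, and in what order do the bonds change?

As drawn, the reactant is a ring of four atoms: C6, O2, a second oxygen and C7. C6 and C7 are ring neighbours, and each carries one hydroxyl group. The hydroxyl oxygen on C7 is O1. The hydroxyl oxygen on C6 carries no label and stays on C6 on both sides of the arrow. O2 stands in the ring between C6 and the second ring oxygen, which in turn is bonded to C7. In the product, C6 bears two hydroxyl groups, one of them through O1. C7 now sits in a ring of three atoms with O2 and the second oxygen, and a double bond joins it to C6. The link between the two ring oxygens is present on both sides. Two bonds form, C6-O1 and C7-O2, and two break, C7-O1 and C6-O2. O2 passes from C6 to C7 while O1 passes from C7 to C6, so the two oxygens trade places across the bond between the carbons. The reacting atoms C6, O1, C7 and O2 form a ring of four atoms at the transition state.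

From these structures the forecaster mistook C6-O2 for the weakest bond present, which is in fact the peroxide bond between the ring oxygens. It argued that a place in the four-membered ring and an oxygen bonded to another oxygen should let C6-O2 loosen first. O2 should then swing toward C7 and begin to build the three-membered ring. The forecaster thought that O1 would lose its grip on C7 only once O2 was approaching that carbon. C6 with its hydroxyl group was expected to invite O1 across. The forecaster pictured two stages through a single saddle point: the transfer of O2, and then the shift of O1 behind the saddle. The forecaster judged that the transition state would be central. It reasoned that the product would not lie strongly below the reactant. The forecaster concluded that two carbon-oxygen bonds would be essentially broken at the saddle point, with limited new bonding in return, and it argued that the barrier should be set by that cost.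

Turning to the calculation: what follows is electronic energy at B3LYP-D3(BJ)/def2-SVP in the gas phase wherever nothing else is named, with each barrier counted from the minimum at the reactant end of the path. The charges are IAO charges and the bond orders are of Wiberg's kind, in the IAO basis.

The first thing to inspect along the path is the pair of bonds that must break, set beside the pair that must form. Where do the four reacting atoms stand on the climb? 51% into the stretch of the path in which the bonds change, the electronic energy at B3LYP-D3(BJ)/def2-SVP in the gas phase stands at 57.2 kcal/mol above the minimum at the reactant end of the path; C6-O1 is 2.17 Å long (bond order 0.11), C7-O2 is 2.19 Å long (0.14), C7-O1 is 1.36 Å long (1.03), C6-O2 is 2.61 Å long (0.22).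

Next comes the timing of the two breaking bonds, taken over the whole stretch. On the sequence: the blind forecast that C6-O2 would change before C7-O1 along the path holds: along the path C7-O1 lags behind C6-O2. C6-O2 is half changed at 17% of the stretch of the path in which the bonds change, and C7-O1 is half changed at 75% of that stretch.

Where does the saddle point lie? The transition state comes at 77% of that stretch. The blind forecast that the transition state would be central holds: judged by how far the bond changes have come, the transition state is central. What do the bonds look like against each other at that point? C6-O2 is further along than C7-O1 at the transition state, and at the transition state, C7-O2 is less advanced than C7-O1.

How high is the summit? The calculation gives a 92.7 kcal/mol barrier in electronic energy above the minimum at the reactant end of the path at B3LYP-D3(BJ)/def2-SVP in the gas phase. Beside it stands a 92.3 kcal/mol barrier in electronic energy above the minimum at the reactant end of the path at ωB97M-V/def2-TZVP//B3LYP-D3(BJ)/def2-SVP in the gas phase. The blind forecast of 45.0 kcal/mol for the barrier in electronic energy above the minimum at the reactant end of the path at B3LYP-D3(BJ)/def2-SVP in the gas phase lies 47.7 kcal/mol under the calculated value.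

The shape of the path comes next. The blind forecast that the path would run in two stages does not hold: the path runs in one stage.

What remains to inspect is the pair of forming bonds on the far side of the saddle point. How do the four atoms stand there? 98% into the stretch of the path in which the bonds change, the electronic energy at B3LYP-D3(BJ)/def2-SVP in the gas phase stands at 41.7 kcal/mol above the minimum at the reactant end of the path; C6-O1 is 1.52 Å long (bond order 0.86), C7-O2 is 1.51 Å long (0.85), C7-O1 is 2.04 Å long (0.11), C6-O2 is 2.70 Å long (0.05). At 98% of that stretch the path is not yet at its end: the energy there lies 33.6 kcal/mol above the minimum at the product end of the path. The whole step shows an 8.1 kcal/mol reaction energy in electronic energy between the minima at the two ends of the path at B3LYP-D3(BJ)/def2-SVP in the gas phase.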